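Bonds to sort out in `N#CC[N:2]=[N+:4]=[N-:6].CC[C:8]#[C:3]C>>CC[c:8]1[n:6][n:4][n:2](CC#N)[c:3]1C`: N2-C3, N6-C8, N2-N4, N4-N6 and C3-C8. The step drawn here, read from left to right, is a 1,3-dipolar cycloaddition of an azide to an alkyne.

One molecule is the azide `N#CC[N:2]=[N+:4]=[N-:6]`, a chain of three nitrogens with N2, N4 and N6 in a row. N2 is the substituted end of that chain: it carries a methylene group, and the methylene carbon carries a cyano group, which makes the substituent a cyanomethyl group. N4 is the middle nitrogen, drawn with the formal positive charge. N6 is the terminal nitrogen, drawn with the formal negative charge and bonded to N4 alone, and N4-N6 is drawn as a double bond.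

The other molecule is the alkyne `CC[C:8]#[C:3]C`, with five carbons and an internal triple bond between C3 and C8. C3 carries a methyl group and C8 carries an ethyl group. Neither alkyne carbon bears a hydrogen.

Two bonds form, N2-C3 and N6-C8, and each ties one end of the azide chain to one alkyne carbon. Nothing on the list of changes breaks. C3-C8 stops being a triple bond, and N2-N4 and N4-N6 stop being drawn double bonds; all stay on as aromatic ring bonds.

The product `CC[c:8]1[n:6][n:4][n:2](CC#N)[c:3]1C` is new in one thing, a five-membered triazole ring made of N2, N4, N6, C8 and C3. N2 bears the cyanomethyl group, C3 the methyl group and C8 the ethyl group, while N4 and N6 bear no substituent, and the formal charges of the azide are gone.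

Electronic energies in the gas phase, barriers from the separated molecules; both levels on geometries from B3LYP-D3(BJ)/def2-SVP. This step's barrier is 22.7 kcal/mol at M06-2X/def2-TZVP and 19.6 kcal/mol at ωB97M-V/def2-TZVP: it moves by -3.1 kcal/mol. That move has a median of -2.7 kcal/mol in its class (125 steps computed alike) and runs from -3.2 kcal/mol to -2.3 kcal/mol in eight of ten: this step lies inside that span. The barrier at M06-2X/def2-TZVP with the class's median added came within 0.5 kcal/mol of the barrier at ωB97M-V/def2-TZVP in eight of ten or more of these steps: allow for as much on a next step of the class. For this step too the sum came within the allowance: 20.0 kcal/mol, 0.4 kcal/mol from its barrier at ωB97M-V/def2-TZVP.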